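Bonds to make and break, read off `CN(C)C(=O)[C@@H:8]([CH3:3])[S@@:2](C)=[O:7]>>CN(C)C(=O)[CH:8]=[CH2:3].C[S:2][OH:7]`: H3-O7 forms, H3-C3 breaks and C8-S2 breaks. The step drawn here, read from left to right, is a sulfoxide syn elimination.

The reactant `[CH3:3][C@H:8](C(=O)N(C)C)[S@@:2](C)=[O:7]` is one open-chain molecule, and O7 and H3 both belong to it. C8 is a stereocentre with four different partners: a hydrogen, the methyl carbon C3, the carbonyl carbon of the dimethylamide group and the sulfur S2. S2 is a stereocentre too, bonded to a methyl group, to C8 and, by a double bond as drawn, to O7. H3 is one of the three hydrogens on C3. H3 passes from C3 to O7. C3-C8 rises to a double bond, which gives the alkene `[CH2:3]=[CH:8]C(=O)N(C)C`, with a methylene end at C3 and the dimethylamide group on C8. The other product, `C[S:2][OH:7]`, is methanesulfenic acid: S2 bears a methyl group and a single bond to O7, and O7 bears the former H3.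

The geometries are those optimised in the gas phase, and a solvent model enters by single-point energies on them; as its zero a barrier has the reactant at its lowest located minimum; the barriers told here are electronic energies, all at B3LYP-D3(BJ)/def2-SVP. This step's barrier is 25.4 kcal/mol in the gas phase and 25.2 kcal/mol in a conductor-like polarizable continuum model of toluene; that makes a shift of -0.2 kcal/mol. Among the steps counted for the class, 106 in all, the same change of medium shifts the barrier by +1.1 kcal/mol in the median, and by +0.4 kcal/mol to +1.6 kcal/mol in eight of ten; this step, itself counted, lies below that span. Where a further step of this class comes in, add 1.1 kcal/mol to the value in the gas phase, and the result estimates that step's barrier in the conductor-like model of toluene; that estimate has a margin of 0.7 kcal/mol, the span's greatest distance from the median; that margin is on the change of medium alone; more than half of the median shift is margin here (0.7 kcal/mol of 1.1 kcal/mol): the direction carries to a further step, the size much less so. This step's barrier by the rule is 25.4 kcal/mol plus 1.1 kcal/mol, which is 26.5 kcal/mol; computed in the conductor-like model of toluene, the barrier is 25.2 kcal/mol; the gap, 1.3 kcal/mol, lies outside the margin; without the 1.1 kcal/mol of the rule the gap is 0.2 kcal/mol, the smaller of the two: here the 1.1 kcal/mol takes the estimate further off. On the same geometries the more reliable ωB97M-V/def2-TZVP gives this step a gas-phase barrier of 37.3 kcal/mol.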